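How far along its path does the saddle point of the step `C[SiH:7](C)[CH2:2][C:6](C1CC1)=[O:9]>>C[SiH:7](C)[O:9][C:6](C1CC1)=[CH2:2]` lie, and where does that place the step among others of its class?

The bond to be made is Si7-O9 and the bond to be broken is Si7-C2. In the same step C2-C6 rises to a double bond and C6-O9 drops to a single bond. As drawn, from left to right, this step is a 1,3-shift of a silyl group from carbon to oxygen.

The reactant, `C[SiH:7](C)[CH2:2][C:6](=[O:9])C1CC1`, is a ketone. Its carbonyl carbon C6 carries the double bond to O9, the methylene carbon C2 and a cyclopropyl group. Besides C6 and two hydrogens, C2 carries the silicon atom Si7. Si7 bears two methyl groups and one hydrogen, so the group that moves is a dimethylsilyl group. The oxygen O9 carries no group of its own in the reactant: its one partner is C6.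

The product, `[CH2:2]=[C:6]([O:9][SiH:7](C)C)C1CC1`, is a silyl enol ether. Here O9 is bonded to C6 and to Si7, and C2 is a terminal methylene group, joined to C6 by the double bond and otherwise bearing its two hydrogens. C6 carries the same cyclopropyl group as in the reactant, now on an alkene carbon.

Read along the chain, the silicon leaves C2 and arrives at O9, with C6 as the atom between these two. The reacting atoms are therefore Si7, C2, C6 and O9. The two methyl groups and the hydrogen stay on Si7, the two hydrogens stay on C2, and the cyclopropyl group stays on C6. The ring has three carbon atoms, and it is untouched in the drawn change. Its one carbon attached to C6 bears a single hydrogen and two ring neighbours. Neither structure has a formal charge, and the two are isomers, with the same atoms on both sides of the arrow.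

Energies are electronic, at B3LYP-D3(BJ)/def2-SVP in the gas phase, counted from the minimum at the reactant end of the path; how far a bond has come means the share made of its change in Wiberg bond order between the path's two ends. 32.4 kcal/mol is the barrier, -5.7 kcal/mol the reaction energy. The saddle point in numbers: Si7-O9 1.96 Å (bond order 0.43) and Si7-C2 2.26 Å (bond order 0.40). On the mean the two forming and breaking bonds have come 54% of their way at the saddle point; the 136 steps of its class computed alike show a median of 54%, eight of ten between 52% and 55%: this step lies at that median. Halved at the median of their reaction energies, -7.9 kcal/mol, these steps show a median of 53% at the saddle points of the more downhill half and of 54% in the other half: within a point of each other: in this class the two halves do not part; this step is of the less downhill half. Beside two other classes computed alike, from the most downhill on, each with its median reaction energy and the median of how far the bonds have come at its saddle points: 156 steps of the kind a 1,3-dipolar cycloaddition of a nitrile imine to an alkyne: -108.0 kcal/mol, 15%; 2,132 steps of the kind a Claisen-type [3,3]-sigmatropic rearrangement of an allyl vinyl or allyl aryl ether, sulfide or amine: -16.3 kcal/mol, 44%; this step's own class, 136 steps: -7.9 kcal/mol, 54%. Within 2 points of the median of this step's class: there lie eight of ten or more of its steps, and so much a next step of the class has to allow for.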